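`O=[C:9]=[C:3](F)F.CCOC(=O)C[C:6]#[CH:2]`

Two bonds have to be made, C3-C6 and C9-C2, and the reaction as drawn is `O=[C:9]=[C:3](F)F.CCOC(=O)C[C:6]#[CH:2]>>CCOC(=O)C[C:6]1=[CH:2][C:9](=O)[C:3]1(F)F`. Every pair of atoms bonded on the left stays bonded on the right. I take the left partner now. Its central carbon is C9, with a double bond to oxygen on one side and a double bond to C3 on the other. C3 carries two fluorines. Next, the other partner. C2 is the terminal carbon of the triple bond and bears the hydrogen. C6 is the internal carbon, and it carries a methylene that leads on to the ethyl ester group. So C3 bonds to C6, and C9 bonds to C2. Now the right side. The product holds a four-membered ring. I walk round it: C3, C6, C2, C9, and back to C3. C9 keeps its oxygen. C3 keeps both fluorines. C3-C9 drops to a single bond. C2-C6 is triple on the left and double on the right. C2 still has its hydrogen, and C6 still has the side chain with the ester group. As drawn, from left to right, this step is a [2+2] cycloaddition of a ketene with an alkyne to a cyclobutenone.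

That settles the drawing. I fix my yardsticks next, one for the bonds and one for the energies. For the bonds: bond orders are Wiberg bond orders in the IAO basis. For the energies: unless the sentence names something else, read every energy as electronic energy at B3LYP-D3(BJ)/def2-SVP in the gas phase and every barrier as measured from the complex of the two partners.

I look at the pairs C3-C6 and C9-C2: the point at 1% of the stretch of the path in which the bonds change has an electronic energy at B3LYP-D3(BJ)/def2-SVP in the gas phase of 3.9 kcal/mol above the complex of the two partners, with 2.94 Å for C3-C6 (bond order 0.01), 2.42 Å for C9-C2 (0.10).

Where does the transition state lie? 19% of the stretch of the path in which the bonds change lies before the transition state. And how far have the bond changes come there? Judged by how far the bond changes have come at the transition state, 21% on average (under 40% early, over 60% late), the transition state is early; the per cent of the stretch says where it lies on the way, which is another measure. How high is it? The calculation finds a barrier of 7.0 kcal/mol in electronic energy above the complex of the two partners at B3LYP-D3(BJ)/def2-SVP in the gas phase. Beside it stands a barrier of 10.5 kcal/mol in electronic energy above the complex of the two partners at ωB97M-V/def2-TZVP//B3LYP-D3(BJ)/def2-SVP in the gas phase.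

Now I turn to the two new bonds themselves. Do C9-C2 and C3-C6 change together or one after the other? Along the path C9-C2 changes before C3-C6. Which of the two has come further at the transition state? At the transition state, C9-C2 is further along than C3-C6. Where along the stretch does each reach its midpoint? C9-C2 is half changed at 24% of the stretch of the path in which the bonds change, and C3-C6 is half changed at 65% of that stretch. The path runs in two stages through a single transition state, with no minimum between them.

I return to C3-C6 and C9-C2: the point at 75% of the stretch of the path in which the bonds change has an electronic energy at B3LYP-D3(BJ)/def2-SVP in the gas phase of 11.6 kcal/mol below the complex of the two partners, with 2.08 Å for C3-C6 (bond order 0.60), 1.51 Å for C9-C2 (0.93). The point at 75% of that stretch is not the path's end: its energy stands 57.1 kcal/mol above the minimum at the product end of the path. The calculation gives a reaction energy of -68.7 kcal/mol in electronic energy between the minima at the two ends of the path at B3LYP-D3(BJ)/def2-SVP in the gas phase.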